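Start with what is drawn at the reacting atoms in `C[Si](C)(C)C[C:6]1=[CH:10][C@:4]2(C)[N:8]=[N:3][C@H:7]1[N:2]=[N:11]2>>C[Si](C)(C)C[c:6]1[cH:7][n:3][n:8][c:4](C)[cH:10]1.[N:2]#[N:11]`. C4 is a bridgehead carbon carrying a methyl group, C7 is the other bridgehead and carries a single hydrogen, and C6, next to C7, holds the trimethylsilylmethyl group, with the silicon one carbon away from the ring.

As drawn, from left to right, this step is a retro-Diels-Alder loss of dinitrogen from the bicyclic adduct of an azine and an alkyne.

The left side is one molecule, `C[Si](C)(C)C[C:6]1=[CH:10][C@:4]2(C)[N:8]=[N:3][C@H:7]1[N:2]=[N:11]2`: C4 and C7 are tied by three bridges of two atoms each, C6 and C10 on the carbon bridge, N3 and N8 on one nitrogen bridge, N2 and N11 on the other, and each bridge is drawn with a double bond. The right side is two molecules, the pyridazine `C[c:4]1[cH:10][c:6](C[Si](C)(C)C)[cH:7][n:3][n:8]1` and dinitrogen `[N:2]#[N:11]`. Two bonds break, C4-N11 and N2-C7. The N2 and N11 pair leaves as dinitrogen, and N11-N2 rises to a triple bond. No new link joins atoms that were apart in the adduct; what is new on the product side is bond order. C4-N8, C4-C10, C7-N3 and C7-C6, each drawn single in the adduct, gain double-bond character in the pyridazine ring. C10-C6 and N3-N8, drawn double in the adduct, become ring bonds of that same pyridazine.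

Throughout this class one molecule becomes two; a reaction energy here is the product side's energy less the reactant side's, taken between the separate, relaxed molecules of the two sides; the level is B3LYP-D3(BJ)/def2-SVP in the gas phase, for geometries and harmonic frequencies too; each species counts as an ideal gas at 1 atm, 298.15 K. For this step the calculation gives a reaction energy of -58.9 kcal/mol in electronic energy and of -73.3 kcal/mol in free energy: its correction is -14.4 kcal/mol. The entropy term alone comes to -13.5 kcal/mol: two molecules move and turn freely where one did, and what was vibration is now free motion; the remaining -0.9 kcal/mol of the correction comes from zero-point energy and thermal enthalpy. Across all classes, over 8,144 computed steps in which one molecule becomes two (none larger than 24 non-hydrogen atoms), the middle one of the corrections is -15.1 kcal/mol; four in five stay between -17.1 kcal/mol and -13.3 kcal/mol; without a class to go by, the estimate is the electronic reaction energy less 15.1 kcal/mol, give or take 2.0 kcal/mol. The margin is too narrow for some kinds of splitting, though, which take off about 18 kcal/mol. In this one class 44 steps are counted: median correction -13.4 kcal/mol, four fifths of them between -14.2 kcal/mol and -13.1 kcal/mol; this step lies under that range. The reaction energy in free energy of a further step of this class is estimated by its electronic reaction energy less 13.4 kcal/mol, the margin being 0.8 kcal/mol, that range's farthest reach from its median; both margins are on the correction between the two kinds of energy, neither on the level's own error. The coarser rule, worked on this step, gives -74.0 kcal/mol where the calculation has -73.3 kcal/mol: 0.7 kcal/mol apart, inside the coarser rule's margin of 2.0 kcal/mol. With the class known, -58.9 kcal/mol less 13.4 kcal/mol comes to -72.3 kcal/mol, which leaves 1.0 kcal/mol to the computed -73.3 kcal/mol, outside the class's margin of 0.8 kcal/mol; here the coarser rule comes nearer.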